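Let us look at what sits on the reacting atoms in `c1cc(-c2ccoc2)c[c:3]([N+:9]#[C-:6])c1>>c1cc(-c2ccoc2)c[c:3]([C:6]#[N:9])c1`. C3 is a carbon of a benzene ring. On the left it carries N9, which bears a formal plus charge and is triply bonded to the terminal C6, which bears a formal minus charge. A furan ring sits on the benzene ring, meta to C3. On the right C3 carries C6, N9 stands at the end of the group, and the formal charges are gone. The C3-C6 bond forms and the C3-N9 bond breaks, while the triple bond between the two atoms stays as drawn. As drawn, from left to right, this step is a rearrangement of an isocyanide to a nitrile.

What can we reason out before any number? The forecaster pictured a bridged transition state with C6 and N9 both on C3. The forecaster reasoned that the C3-N9 bond would have to be largely broken before the C3-C6 bond is made. It expected the benzene ring to take up some positive character at C3. The meta furan ring should leave the barrier almost untouched. From that picture the forecaster guessed a value for the barrier.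

For the far side, the forecaster argued that a carbon-carbon single bond plus a carbon-nitrogen triple bond should outweigh a carbon-nitrogen single bond plus the charge-separated isocyanide linkage. It expected the nitrile to lie below the isocyanide, and the furan ring should add next to nothing.

How high is the saddle point, then? We need our conventions on the board first. Energies are given in electronic energy at ωB97M-V/def2-TZVP//B3LYP-D3(BJ)/def2-SVP in the gas phase, unless something else is named, and a barrier is counted from the reactant at its lowest located minimum. Starting from `[C-]#[N+]c1cccc(-c2ccoc2)c1`, the calculation arrives at a 37.2 kcal/mol barrier in electronic energy above the reactant at its lowest located minimum at ωB97M-V/def2-TZVP//B3LYP-D3(BJ)/def2-SVP in the gas phase. As for that height, the blind forecast of 38.0 kcal/mol for the barrier in electronic energy above the reactant at its lowest located minimum at ωB97M-V/def2-TZVP//B3LYP-D3(BJ)/def2-SVP in the gas phase was 0.8 kcal/mol too high, which counts as a hit.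

Now the far side, `N#Cc1cccc(-c2ccoc2)c1`. Its formation comes with a -19.6 kcal/mol reaction energy in electronic energy between the separate, relaxed molecules of the two sides at ωB97M-V/def2-TZVP//B3LYP-D3(BJ)/def2-SVP in the gas phase. The blind forecast of -21.0 kcal/mol for the reaction energy in electronic energy between the separate, relaxed molecules of the two sides at ωB97M-V/def2-TZVP//B3LYP-D3(BJ)/def2-SVP in the gas phase was 1.4 kcal/mol too low, which counts as a hit.

We keep the same structures now and put the same saddle point to other methods. Keeping the structures of the saddle point and of the minima on both sides as B3LYP-D3(BJ)/def2-SVP gave them, the barrier in electronic energy above the reactant at its lowest located minimum in the gas phase is 42.2 kcal/mol at B3LYP-D3(BJ)/def2-SVP, 38.8 kcal/mol at B3LYP/6-31G(d), 37.5 kcal/mol at M06-2X/6-311+G(d,p), 42.2 kcal/mol at ωB97X-D/def2-SVP and 37.2 kcal/mol at ωB97M-V/def2-TZVP. Taking the shifts in turn, going from B3LYP-D3(BJ)/def2-SVP to B3LYP/6-31G(d)//B3LYP-D3(BJ)/def2-SVP, in electronic energy in the gas phase, lowers the barrier, counted from the reactant at its lowest located minimum, by 3.4 kcal/mol. Next, going from B3LYP-D3(BJ)/def2-SVP to M06-2X/6-311+G(d,p)//B3LYP-D3(BJ)/def2-SVP, in electronic energy in the gas phase, lowers the barrier, counted from the reactant at its lowest located minimum, by 4.7 kcal/mol. Finally, going from B3LYP-D3(BJ)/def2-SVP to ωB97X-D/def2-SVP//B3LYP-D3(BJ)/def2-SVP, in electronic energy in the gas phase, moves the barrier, counted from the reactant at its lowest located minimum, by 0.0 kcal/mol, which counts as about the same.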